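The groups around the reacting atoms can be read directly from the drawing: `COC(=O)[C:9](=[CH2:3])/[CH:6]=[CH:1]/COC/[CH:8]=[CH:5]/Cl>>COC(=O)[C:9]1=[CH:6][C@H:1]2COC[C@H:8]2[C@H:5](Cl)[CH2:3]1`. The ester group stands on C9, which also holds the methylene end C3 and is joined to C6. C1, at the other end of that unit, carries the chain through the ether oxygen to C8, and the chlorine stands on C5. C3-C5 and C1-C8 form. C9-C6 rises to a double bond, while C3-C9, C6-C1 and C5-C8 each drop to a single bond. The product holds a six-membered carbocycle fused to a five-membered ring that contains the ether oxygen.

The step drawn here, read from left to right, is an intramolecular Diels-Alder reaction.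

The forecaster judged that the electronic pairing would be mediocre. It reasoned that the ester group would lower the orbitals of the diene and leave it electron-poor. It expected the chlorine to act only weakly on the dienophile. It expected no strong donor-acceptor complement to pull the barrier down. The forecaster reasoned that the tether would hold the two reacting ends near each other. It thought that this would ease the entropic cost. For the reaction energy, the forecaster reasoned that two pi bonds would be traded for two sigma bonds. It expected the ring double bond to stay conjugated with the ester group. It judged that the exchange would be strongly exothermic.

How high the saddle point stands depends on what is counted. For this discussion, barriers are counted from the reactant at its lowest located minimum; unless something else is named they are given in electronic energy, in the gas phase, at ωB97M-V/def2-TZVP//B3LYP-D3(BJ)/def2-SVP. The calculation arrives at a 24.3 kcal/mol barrier in electronic energy above the reactant at its lowest located minimum at ωB97M-V/def2-TZVP//B3LYP-D3(BJ)/def2-SVP in the gas phase. The blind forecast of 27.0 kcal/mol for the barrier in electronic energy above the reactant at its lowest located minimum at ωB97M-V/def2-TZVP//B3LYP-D3(BJ)/def2-SVP in the gas phase was 2.7 kcal/mol too high.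

That electronic value is the base for the other kinds of energy. Zero-point energy comes in with a 24.8 kcal/mol barrier in electronic energy with zero-point energy above the reactant at its lowest located minimum at ωB97M-V/def2-TZVP//B3LYP-D3(BJ)/def2-SVP in the gas phase. Enthalpy gives a 23.6 kcal/mol barrier in enthalpy above the reactant at its lowest located minimum at ωB97M-V/def2-TZVP//B3LYP-D3(BJ)/def2-SVP in the gas phase. Free energy in the harmonic treatment gives a 28.0 kcal/mol barrier in free energy (harmonic, 1 atm) above the reactant at its lowest located minimum at ωB97M-V/def2-TZVP//B3LYP-D3(BJ)/def2-SVP in the gas phase. As a shift, going from electronic energy to free energy (harmonic, 1 atm) at B3LYP-D3(BJ)/def2-SVP in the gas phase raises the barrier, counted from the reactant at its lowest located minimum, by 3.7 kcal/mol.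

The treatment of low modes after Grimme gives each vibration an entropy between that of a harmonic oscillator and that of a free rotor, closer to the rotor the softer the vibration, while zero-point energy and enthalpy stay harmonic. With that treatment the saddle point stands at a 26.8 kcal/mol barrier in free energy (low modes after Grimme, 1 atm) above the reactant at its lowest located minimum at ωB97M-V/def2-TZVP//B3LYP-D3(BJ)/def2-SVP in the gas phase. Seen as a change of kind, going from electronic energy to free energy (low modes after Grimme, 1 atm) at B3LYP-D3(BJ)/def2-SVP in the gas phase raises the barrier, counted from the reactant at its lowest located minimum, by 2.5 kcal/mol. The other standard state appears in a 28.0 kcal/mol barrier in free energy (harmonic, 1 M) above the reactant at its lowest located minimum at ωB97M-V/def2-TZVP//B3LYP-D3(BJ)/def2-SVP in the gas phase and in a 26.8 kcal/mol barrier in free energy (low modes after Grimme, 1 M) above the reactant at its lowest located minimum at ωB97M-V/def2-TZVP//B3LYP-D3(BJ)/def2-SVP in the gas phase.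

The starting point of the count is a separate matter. Taken from the minimum at the reactant end of the path, the climb comes out as a 24.2 kcal/mol barrier in electronic energy above the minimum at the reactant end of the path at ωB97M-V/def2-TZVP//B3LYP-D3(BJ)/def2-SVP in the gas phase.

The step ends in the bicycle `COC(=O)C1=C[C@H]2COC[C@H]2[C@H](Cl)C1`. The path delivers a reaction energy of -46.5 kcal/mol in electronic energy between the minima at the two ends of the path at ωB97M-V/def2-TZVP//B3LYP-D3(BJ)/def2-SVP in the gas phase. The same path shows a reaction energy of -43.2 kcal/mol in electronic energy between the minima at the two ends of the path at B3LYP-D3(BJ)/def2-SVP in the gas phase. The separate molecules give a reaction energy of -46.6 kcal/mol in electronic energy between the separate, relaxed molecules of the two sides at ωB97M-V/def2-TZVP//B3LYP-D3(BJ)/def2-SVP in the gas phase. The blind forecast of -36.0 kcal/mol for the reaction energy in electronic energy between the separate, relaxed molecules of the two sides at ωB97M-V/def2-TZVP//B3LYP-D3(BJ)/def2-SVP in the gas phase was 10.6 kcal/mol too high.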